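Notes to self on the nitrile oxide cycloaddition. The forecaster could see the drawn structures, the list of bonds that change, the level and the medium. It could see no energy, no length and no bond order from the calculation.

What anyone can read off the drawing: `C[C:7]#[N+:4][O-:2].COC(=O)[C:9](OC(C)=O)=[CH2:8]>>COC(=O)[C@:9]1(OC(C)=O)[O:2][N:4]=[C:7](C)[CH2:8]1`. To fix the names, partner A is `C[C:7]#[N+:4][O-:2]`, which bears O2, N4 and C7, and partner B is `[CH2:8]=[C:9](OC(C)=O)C(=O)OC`, which bears C8 and C9. Two new bonds are drawn, C7-C8 forms and O2-C9 forms, and with N4 between C7 and O2 the product holds a ring of five atoms. C8 is a methylene end. C9 carries both the ester group and the acetoxy group. The triple bond C7-N4 drops to a double bond, and the double bond C8-C9 drops to a single bond.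

Now the forecast, retold briefly. The forecaster reasoned that C8 is the open end of the alkene and that C9 is the encumbered end. It reasoned that the acetoxy group also stabilises C9. The carbon-carbon contact was therefore expected to be the tighter of the two at the saddle point, and the carbon-oxygen contact was expected to stay longer. The forecaster judged the reaction to be strongly exothermic, so the transition state should come early on the path. It pictured an alkene only slightly pyramidalised, and it pictured a dipole still close to linear. For the barrier, the forecaster assumed a small electronic part, helped by the ester group. It thought that joining two molecules into one would add a large entropic cost on top of that.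

On to the optimised saddle point, whose reacting atoms form a ring of five atoms, with the carbonyl group of the methyl ester s-cis to the C8-C9 double bond. The carbon-carbon contact comes out with C7-C8 measuring 2.13 Å at the transition state. The forecast of 2.15 Å for C7-C8 was 0.02 Å too long, which counts as a hit. The other forming bond is found with O2-C9 measuring 2.42 Å. For that carbon-oxygen distance, the forecast of 2.40 Å for O2-C9 was 0.02 Å too short, which counts as a hit. For reference, the finished ring has C7-C8 measuring 1.50 Å at the product end of the path and O2-C9 measuring 1.43 Å.

How far have the bonds come? A convention is needed here: the charges are IAO charges and the bond orders are of Wiberg's kind, in the IAO basis, at B3LYP-D3(BJ)/def2-SVP. By that count, C7-C8 has covered 32% of the way to its product bond order at the transition state, and O2-C9 has covered 17% of the way to its product bond order. On average the two forming bonds stand at 25% of their change in bond order. On the position of the saddle point, the blind forecast that the transition state would be early holds: this is an early transition state.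

Energies next, with their convention stated once: unless something else is named, an energy here is a free energy (low modes after Grimme, 1 atm) at ωB97X-D/def2-TZVP on geometries from B3LYP-D3(BJ)/def2-SVP in the gas phase, and a barrier is counted from the separated molecules. The two partners can be taken apart at the saddle point. Bending the dipole takes 17.1 kcal/mol of electronic energy to distort partner A into its transition-state shape at B3LYP-D3(BJ)/def2-SVP in the gas phase. The alkene needs 6.2 kcal/mol of electronic energy to distort partner B into its transition-state shape at B3LYP-D3(BJ)/def2-SVP in the gas phase. Against these stands an electronic interaction energy of -18.0 kcal/mol between the two distorted partners at the transition state at B3LYP-D3(BJ)/def2-SVP in the gas phase. The electronic climb itself is a barrier of 5.4 kcal/mol in electronic energy above the separated molecules at B3LYP-D3(BJ)/def2-SVP in the gas phase. Across the whole step the calculation finds a -29.7 kcal/mol reaction energy in free energy (low modes after Grimme, 1 atm) between the separate, relaxed molecules of the two sides at ωB97X-D/def2-TZVP//B3LYP-D3(BJ)/def2-SVP in the gas phase. The number to remember for the climb is a barrier of 26.3 kcal/mol in free energy (low modes after Grimme, 1 atm) above the separated molecules at ωB97X-D/def2-TZVP//B3LYP-D3(BJ)/def2-SVP in the gas phase. The blind forecast of 21.0 kcal/mol for the barrier in free energy (low modes after Grimme, 1 atm) above the separated molecules at ωB97X-D/def2-TZVP//B3LYP-D3(BJ)/def2-SVP in the gas phase was 5.3 kcal/mol too low.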